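`O=[S:4]1(=O)[CH2:3][CH:7]=[CH:6][C@@H:8]1Cc1ccccc1`

Student: What does swapping the group on C8 between benzyl and 3-fluorophenyl do to the loss of sulfur dioxide from this ring?

Tutor: Start with what stays the same. Both reactants, `O=[S:4]1(=O)[CH2:3][CH:7]=[CH:6][C@@H:8]1Cc1ccccc1` and `O=[S:4]1(=O)[CH2:3][CH:7]=[CH:6][C@@H:8]1c1cccc(F)c1`, are five-membered rings with a sulfonyl group and one carbon-carbon double bond. In both reactions C3-S4 breaks, C8-S4 breaks, and sulfur dioxide leaves. C3-C7 rises to a double bond, C6-C8 rises to a double bond, and C7-C6 drops to a single bond, leaving a diene that carries the group at its C8 end.

Now the change. In the benzyl member a methylene group stands between C8 and the phenyl ring, while in the 3-fluorophenyl member a ring carbon is bonded straight to C8. Either way, the group sits directly on a reacting atom, one whose bond to S4 breaks. Three questions are open. What happens to the barrier? What does C8-S4, the bond at the carbon that was changed, look like at the transition state? And what about C3-S4, at the other end of the sulfur?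

Energies need a convention here: unless something else is named, an energy here is an electronic energy at ωB97M-V/def2-TZVP on geometries from B3LYP-D3(BJ)/def2-SVP in the gas phase, and a barrier is counted from the reactant at its lowest located minimum. In the calculation, from the 3-fluorophenyl member to the benzyl member the barrier in electronic energy above the reactant at its lowest located minimum at ωB97M-V/def2-TZVP//B3LYP-D3(BJ)/def2-SVP in the gas phase goes up by 3.5 kcal/mol, from 34.7 kcal/mol to 38.2 kcal/mol.

For the transition states we need one further convention: bond orders are Wiberg bond orders in the IAO basis, at B3LYP-D3(BJ)/def2-SVP. The group stands on C8. The bond to ask about next is C8-S4. At this bond, C8-S4 at the transition state of the 3-fluorophenyl member, 2.49 Å, is longer than that bond at the transition state of the benzyl member, 2.38 Å, and the share of its change in bond order that C8-S4 has made at the transition state of the 3-fluorophenyl member, 66%, is larger than that at the transition state of the benzyl member, 56%.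

Then comes the other breaking bond, C3-S4, at the methylene carbon of the ring. Here C3-S4 at the transition state of the 3-fluorophenyl member, 2.23 Å, is shorter than that bond at the transition state of the benzyl member, 2.31 Å, and the share of its change in bond order that C3-S4 has made at the transition state of the 3-fluorophenyl member, 48%, is smaller than that at the transition state of the benzyl member, 54%.

How do the two bonds stand within each member? For the benzyl case, C8-S4 and C3-S4 are about equally far along at the transition state of the benzyl member, and C3-S4 at the transition state of the benzyl member, 2.31 Å, is shorter than C8-S4, 2.38 Å. Turning to the 3-fluorophenyl case, C8-S4 at the transition state of the 3-fluorophenyl member, 2.49 Å, is longer than C3-S4, 2.23 Å. Along the path, the transition state is central in both members.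

Where does the step end? As computed, the reaction energy in electronic energy between the separate, relaxed molecules of the two sides at ωB97M-V/def2-TZVP//B3LYP-D3(BJ)/def2-SVP in the gas phase for the 3-fluorophenyl member, 15.9 kcal/mol, is lower than that for the benzyl member, 17.9 kcal/mol.

Now, does the barrier go with the C8-S4 distance at the transition state?

In this pair the lower barrier in electronic energy above the reactant at its lowest located minimum at ωB97M-V/def2-TZVP//B3LYP-D3(BJ)/def2-SVP in the gas phase goes with the longer C8-S4 distance at the transition state.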